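Question: what stands on each side of this step, which bonds are new and which are gone, and where does the step stand within its class?

Among the reacting atoms of `N#CC[C:1]#[N+:3][S-:2].C[C:9](c1cccnc1)=[CH2:5]>>C[C@:9]1(c2cccnc2)[S:2][N:3]=[C:1](CC#N)[CH2:5]1`, C1 carries a cyanomethyl group, C9 carries a methyl group and a pyridine ring, and C5 is a methylene end with its two hydrogens. The pyridine ring is joined to C9 through a ring carbon that has one carbon between it and the ring nitrogen.

As drawn, from left to right, this step is a 1,3-dipolar cycloaddition of a nitrile sulfide to an alkene.

In the nitrile sulfide `N#CC[C:1]#[N+:3][S-:2]`, S2 is bonded to N3, and N3 is triply bonded to C1; N3 has a formal positive charge and S2 a formal negative charge. The alkene `[CH2:5]=[C:9](C)c1cccnc1` has C5 doubly bonded to C9 and carries no formal charge. The product `C[C@@:9]1(c2cccnc2)[CH2:5][C:1](CC#N)=[N:3][S:2]1` is one neutral molecule with a five-membered ring, running C9, S2, N3, C1, C5 and back to C9, in which sulfur and nitrogen are neighbours. Two bonds form. C1-C5 is new, and it joins C1 to the methylene end of the alkene. S2-C9 is new, and it puts sulfur on the alkene carbon that carries the methyl group and the pyridine ring. C5-C9 drops to a single bond. C1-N3 is drawn triple in the nitrile sulfide and double in the product. Both formal charges are gone. C9 carries four different groups in the product and is drawn with one configuration.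

Each reaction energy is taken between the separate, relaxed molecules of the two sides; one set of geometries, optimised at B3LYP-D3(BJ)/def2-SVP, serves both levels; electronic energies in the gas phase are used throughout.

The reaction energy of this step is -48.2 kcal/mol at B3LYP-D3(BJ)/def2-SVP, -55.8 kcal/mol at ωB97M-V/def2-TZVP, a shift of -7.6 kcal/mol.

Within the class, over 792 counted steps, shifts run from -9.4 kcal/mol to -6.3 kcal/mol in eight cases of ten, with a median of -7.6 kcal/mol; this step, one of those counted, lies inside that span.

For a further step of this class, the reaction energy at ωB97M-V/def2-TZVP is estimated as the one at B3LYP-D3(BJ)/def2-SVP less 7.6 kcal/mol, usually to within 1.8 kcal/mol, as far as that span reaches from the median; that margin is on the change of level alone.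

On this step -48.2 kcal/mol less 7.6 kcal/mol gives -55.8 kcal/mol, which is the value computed at ωB97M-V/def2-TZVP to the tenth.

How often such an estimate holds was counted on some computed cases of the class; for further cases it may hold less often.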